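`C[C@H:7]1[CH:6]=[C:9](C(F)F)[CH2:5][S:8]1(=O)=O`

Look at what sits around sulfur. S8 carries two oxygens and is bonded to C7, which bears a methyl group, and to C5, a methylene carbon. Next to C5 stands C9 with its difluoromethyl group, and C9 is double-bonded to C6. C6 is in turn bonded to C7. The ring as drawn has five atoms.

Now you can see the whole step: `C[C@H:7]1[CH:6]=[C:9](C(F)F)[CH2:5][S:8]1(=O)=O>>C/[CH:7]=[CH:6]/[C:9](C(F)F)=[CH2:5].O=[S:8]=O`. The step drawn here, read from left to right, is a cheletropic loss of sulfur dioxide from a 3-sulfolene to a diene.

What has to change? C7-S8 and C5-S8 break. C6-C9 drops to a single bond, C7-C6 rises to a double bond, and C9-C5 rises to a double bond. Sulfur leaves with both of its oxygens.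

What should all that cost? The forecaster reasoned that the breaking of two carbon-sulfur bonds would be only partly repaid at the transition state by the forming conjugated system. And at the end of the path? The forecaster argued that the conjugated diene would only partly repay the loss of both carbon-sulfur bonds. It concluded that the products should lie above the reactant in electronic terms.

A word on the convention: energies are given in electronic energy at ωB97M-V/def2-TZVP//B3LYP-D3(BJ)/def2-SVP in the gas phase, unless something else is named, and a barrier is counted from the reactant at its lowest located minimum. How high is the saddle point, then? The calculation finds a barrier in electronic energy above the reactant at its lowest located minimum at ωB97M-V/def2-TZVP//B3LYP-D3(BJ)/def2-SVP in the gas phase that comes to 32.5 kcal/mol. For the climb itself, the blind forecast of 35.0 kcal/mol for the barrier in electronic energy above the reactant at its lowest located minimum at ωB97M-V/def2-TZVP//B3LYP-D3(BJ)/def2-SVP in the gas phase lies 2.5 kcal/mol over the calculated value.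

Now walk through the kinds of energy, one at a time. What about zero-point energy? Here you meet a barrier in electronic energy with zero-point energy above the reactant at its lowest located minimum at ωB97M-V/def2-TZVP//B3LYP-D3(BJ)/def2-SVP in the gas phase that comes to 30.4 kcal/mol. And enthalpy? Next comes a barrier in enthalpy above the reactant at its lowest located minimum at ωB97M-V/def2-TZVP//B3LYP-D3(BJ)/def2-SVP in the gas phase that comes to 30.8 kcal/mol.

On to free energy, with every mode treated as harmonic. The calculation has a barrier in free energy (harmonic, 1 atm) above the reactant at its lowest located minimum at ωB97M-V/def2-TZVP//B3LYP-D3(BJ)/def2-SVP in the gas phase that comes to 29.4 kcal/mol. What do you get with the low modes treated after Grimme? You get a barrier in free energy (low modes after Grimme, 1 atm) above the reactant at its lowest located minimum at ωB97M-V/def2-TZVP//B3LYP-D3(BJ)/def2-SVP in the gas phase that comes to 29.7 kcal/mol. The standard state of a free energy fixes the reference concentration of each species: a pressure for a gas, a molarity for a dissolved species. Now switch to the molar reference. The final rung of the ladder shows a barrier in free energy (low modes after Grimme, 1 M) above the reactant at its lowest located minimum at ωB97M-V/def2-TZVP//B3LYP-D3(BJ)/def2-SVP in the gas phase that comes to 29.7 kcal/mol.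

Where does the step lead? The calculation reports a reaction energy in electronic energy between the minima at the two ends of the path at B3LYP-D3(BJ)/def2-SVP in the gas phase that comes to 0.5 kcal/mol. Beside it stands a reaction energy in electronic energy between the minima at the two ends of the path at ωB97M-V/def2-TZVP//B3LYP-D3(BJ)/def2-SVP in the gas phase that comes to 13.5 kcal/mol. And once the two products have relaxed apart? That leaves a reaction energy in electronic energy between the separate, relaxed molecules of the two sides at ωB97M-V/def2-TZVP//B3LYP-D3(BJ)/def2-SVP in the gas phase that comes to 16.7 kcal/mol. The blind forecast of 6.0 kcal/mol for the reaction energy in electronic energy between the separate, relaxed molecules of the two sides at ωB97M-V/def2-TZVP//B3LYP-D3(BJ)/def2-SVP in the gas phase lies 10.7 kcal/mol under the calculated value.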